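How high is the barrier of the step below, and what does the quoted number depend on?

The reaction as drawn is `COC(=O)C1=C(C)N(c2cccc(OC)c2)C(=O)/C1=C\c1ccnc[c:7]1[O-:8].[CH3:1][Cl:5]>>COC(=O)C1=C(C)N(c2cccc(OC)c2)C(=O)/C1=C\c1ccnc[c:7]1[O:8][CH3:1].[Cl-:5]`. In the substrate, O8 carries the formal negative charge and sits on C7, a carbon of the pyridine ring. One ring neighbour of C7 is a carbon bonded to the ring nitrogen, and the other bears the alkene substituent. A carbon-carbon double bond on the pyridine ring joins it to a five-membered ring that carries an ester group, a methyl group, a ring carbonyl and, on its nitrogen, a methoxyphenyl group. In the chloromethane, C1 carries three hydrogens and Cl5. Between the two sides, O8-C1 forms and C1-Cl5 breaks. The reaction is a halide displacement at carbon by an aryloxide.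

How high is the saddle point? Does its height stay the same from one kind of energy to the next? And what becomes of it under a different zero of the count?

As for the numbers, read electronic energy, gas phase, counted from the separated molecules, where nothing else is named. The neural network potential OrbMol v2 gave energies and geometries alike. The calculation finds a barrier of 10.0 kcal/mol, in electronic energy, above the separated molecules. Only one starting conformer was followed.

In the treatment after Grimme, each vibration's entropy lies between that of a harmonic oscillator and that of a free rotor, the softer the vibration the closer to the rotor, while zero-point energy and enthalpy stay harmonic. On this footing the step has a barrier of 22.3 kcal/mol, in free energy (298 K, 1 atm, low modes after Grimme), above the separated molecules. Going from electronic energy to free energy raises the barrier, counted from the separated molecules, by 12.3 kcal/mol. Most of that rise is the price of joining two freely moving molecules into one.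

What of the other zero, where the two partners sit together as one bound reactant structure? Counted from the complex of the two partners the barrier in electronic energy is 9.5 kcal/mol higher than counted from the separated molecules. That second zero yields a barrier of 19.5 kcal/mol, in electronic energy, above the complex of the two partners. For free energy, the same zero yields a barrier of 20.3 kcal/mol, in free energy, above the complex of the two partners. The potential was trained to reproduce ωB97M-V/def2-TZVPD.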